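One look at the drawing, and the eye goes to the four-membered ring: `CO[C:2]1=[CH:5][C:7](=O)[C@H:6]1OC(C)=O>>CO/[C:2]([CH:5]=[C:7]=O)=[CH:6]\OC(C)=O`. The forecaster reasoned that the whole event would be the stretching and twisting of one ring bond. The forecaster pictured the acetoxy group on C6 swinging outward as the ring opened.

Reading the drawing atom by atom gives the rest of the cast. The ring on the left is made of C2, C5, C7 and C6. C2 carries the methoxy group, C7 is the carbonyl carbon, C6 is the saturated carbon with the acetoxy group and one hydrogen, and C5 carries a hydrogen and sits between C2 and C7. Going to the right-hand side, C7-C6 breaks. C2-C6 rises to a double bond, C5-C2 drops to a single bond, and C7-C5 rises to a double bond, which leaves C7 with its oxygen as the end of a ketene chain. Nothing else in the molecule changes its bonds: the methoxy and acetoxy groups ride along.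

The step drawn here, read from left to right, is an electrocyclic ring opening of a cyclobutenone to a vinylketene.

What would it cost? The forecaster argued that the acetoxy oxygen on C6 would feed electron density into the lengthening bond. That should loosen C7-C6 and make the step cheaper than for the bare cyclobutenone. The methoxy group on C2 should settle the new conjugated double bond in the product, and the opening of the small ring should help as well. Against all this, the forecaster reasoned that the groups on C6 would have to turn partly out of plane before much new conjugation was gained. That turning should cost energy. The forecaster concluded that the balance of these effects would set the barrier.

Turning to the geometry, C7-C6 should be clearly stretched at the transition state. The bond breaking and the rotation were thought to be equally far along, and neither reactant nor product character should dominate. The forecaster concluded that the transition state would be central.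

Now to the calculation. For the energies here, barriers are counted from the reactant at its lowest located minimum; unless something else is named they are given in free energy (low modes after Grimme, 1 M), in the gas phase, at ωB97X-D/def2-TZVP//B3LYP-D3(BJ)/def2-SVP. The first question is the height of the climb. With the saddle point and the minima on both sides kept as optimised at B3LYP-D3(BJ)/def2-SVP, the barrier in free energy (low modes after Grimme, 1 M) above the reactant at its lowest located minimum in the gas phase comes to 20.1 kcal/mol at B3LYP-D3(BJ)/def2-SVP, 20.4 kcal/mol at B3LYP-D3(BJ)/6-31G(d), 23.5 kcal/mol at M06-2X/6-311+G(d,p), 24.2 kcal/mol at ωB97M-V/def2-TZVP and 24.3 kcal/mol at ωB97X-D/def2-TZVP. The blind forecast of 27.0 kcal/mol for the barrier in free energy (low modes after Grimme, 1 M) above the reactant at its lowest located minimum at ωB97X-D/def2-TZVP//B3LYP-D3(BJ)/def2-SVP in the gas phase was 2.7 kcal/mol too high.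

The other end of the step comes next, and the calculation has a reaction energy of 5.8 kcal/mol in free energy (low modes after Grimme, 1 M) between the separate, relaxed molecules of the two sides at ωB97X-D/def2-TZVP//B3LYP-D3(BJ)/def2-SVP in the gas phase. Then the surroundings. Going from the gas phase to the SMD (solvation model based on density) continuum model of toluene at B3LYP-D3(BJ)/def2-SVP, in electronic energy, raises the barrier, counted from the reactant at its lowest located minimum, by 1.7 kcal/mol. Beside it, going from the gas phase to a conductor-like polarizable continuum model of acetonitrile at B3LYP-D3(BJ)/def2-SVP, in electronic energy, raises the barrier, counted from the reactant at its lowest located minimum, by 1.8 kcal/mol. Also, going from the gas phase to the SMD (solvation model based on density) continuum model of acetonitrile at B3LYP-D3(BJ)/def2-SVP, in electronic energy, raises the barrier, counted from the reactant at its lowest located minimum, by 2.4 kcal/mol.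

Then the geometry at the top of the climb. Along the path the bonds change in one stage. The bond that parts shows a C7-C6 distance of 1.58 Å at the reactant end of the path and a C7-C6 distance of 2.15 Å at the transition state. The forecast of 2.05 Å for C7-C6 was 0.10 Å too short, which counts as a hit.

For the electrons, the charges are IAO charges and the bond orders are of Wiberg's kind, in the IAO basis, at B3LYP-D3(BJ)/def2-SVP. One end of the parting bond shows 0.36 e on C7 at the reactant end of the path and 0.39 e on C7 at the transition state. The other end shows 0.01 e on C6 at the reactant end of the path and -0.08 e on C6 at the transition state. The ketene side of the structure has a bond order of 1.38 for C7-C5. Along the chain, the calculation counts a bond order of 1.27 for C2-C6 and a bond order of 1.28 for C5-C2. The bond that parts shows a bond order of 0.37 for C7-C6, and C7-C6 stands at 60% of its change in bond order. The blind forecast that the transition state would be central does not hold: the transition state is late.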